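`C[C:3](=[O:7])[N-:2][N+:6]#[C:1]c1ccncc1`

A methyl group sits on C3 and a pyridine ring sits on C1, at the two ends of the chain of C3, N2, N6 and C1 in `C[C:3](=[O:7])[N-:2][N+:6]#[C:1]c1ccncc1>>C[c:3]1[o:7][c:1](-c2ccncc2)[n:6][n:2]1`. As drawn, from left to right, this step is a ring closure of an N-acyl nitrile imine to a 1,3,4-oxadiazole.

What else stands at these atoms in the reactant? C3 is the carbonyl carbon of an acetyl group, and its oxygen is O7. The pyridine ring is six-membered and is joined to C1 through the ring carbon opposite its nitrogen. N2 bears the formal negative charge and N6 the formal positive charge, so the molecule as a whole is neutral. The two nitrogens are bonded directly to each other. None of C1, C3, N2, N6 and O7 carries a hydrogen.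

Which atoms can meet? O7 is bonded to C3 alone. C1 has two neighbours, N6 and the pyridine ring. Read as a line, O7, C3, N2, N6 and C1 make a chain of five atoms with O7 and C1 at its ends, so a bond between those ends closes a ring.

Which bonds change? One bond forms, C1-O7, and no bond breaks. C3-O7, a double bond as drawn in the reactant, drops to a single bond. N2-C3 rises to a double bond. C1-N6, drawn as a triple bond in the reactant, becomes a double bond.

What is new in the product? `C[c:3]1[n:2][n:6][c:1](-c2ccncc2)[o:7]1` holds a five-membered ring in which O7 links C1 and C3, and it carries no formal charges. C3 bears the methyl group and C1 bears the pyridine ring.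

Gas phase, electronic energies, barriers from the reactant at its lowest located minimum; the geometries come from B3LYP-D3(BJ)/def2-SVP. The barrier of this step: 7.5 kcal/mol at M06-2X/def2-TZVP; 4.4 kcal/mol at ωB97M-V/def2-TZVP; the move, -3.1 kcal/mol. Eight of ten of the 97 steps of its class computed alike show a move between -3.4 kcal/mol and -3.1 kcal/mol, with a median of -3.2 kcal/mol: this step lies at the upper edge of that span. The barrier at M06-2X/def2-TZVP with the class's median added came within 0.2 kcal/mol of the barrier at ωB97M-V/def2-TZVP in eight of ten or more of these steps: allow for as much on a next step of the class. For this step too the sum came within the allowance: 4.3 kcal/mol, 0.1 kcal/mol from its barrier at ωB97M-V/def2-TZVP; with nothing added the two barriers lie 3.1 kcal/mol apart; this step is one of the 97 steps counted.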